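`N#CC[C:3](CC#N)=[S+:7][O-:5].c1coc(C[C:1]#[CH:8])n1`

Which bonds have to be made and broken at C3, C8, O5 and C1 in `N#CC[C:3](CC#N)=[S+:7][O-:5].c1coc(C[C:1]#[CH:8])n1>>N#CC[C:3]1(CC#N)[S:7][O:5][C:1](Cc2ncco2)=[CH:8]1`?

As drawn, from left to right, this step is a 1,3-dipolar cycloaddition of a sulfine (a thiocarbonyl oxide) to an alkyne.

What is the sulfine on the left? It is a chain of three atoms: C3 is drawn double to S7, and S7, with a positive formal charge, carries O5, with a negative one. Two cyanomethyl groups stand on C3.

What is its partner? It is a terminal alkyne: C1 and C8 share a triple bond, and C8 bears a hydrogen. On C1 stands a methylene group, which links it to the carbon between oxygen and nitrogen in an oxazole ring.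

What is new on the right? The product is one molecule with a ring of five atoms: C3, S7, O5, C1 and C8. Two bonds form. C3-C8 joins the sulfine's carbon to the hydrogen-bearing end of the alkyne, and O5-C1 joins the sulfine's oxygen to the alkyne end with the methylene group.

What is gone? As drawn, no pair of bonded atoms comes apart. C3-S7 drops to a single bond. C8-C1, triple on the left, is drawn double on the right. Neither S7 nor O5 carries a formal charge in the product.

What are the reacting carbons on the right? C3 is a saturated carbon, and C1 and C8 are the ring's two alkene carbons.

Each reaction energy is the difference between the separate, relaxed molecules of the two sides: what the product side has, less what the reactant side has; energies, geometries and harmonic frequencies alike come from B3LYP-D3(BJ)/def2-SVP, gas phase; in this class two molecules become one; each species counts as an ideal gas at 1 atm, 298.15 K.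

A correction of +17.8 kcal/mol leads from this step's reaction energy of -68.4 kcal/mol in electronic energy to -50.6 kcal/mol in free energy.

Two molecules end as one, so free motion has turned into vibration: the entropy term alone comes to +14.7 kcal/mol; the rest of the correction, +3.1 kcal/mol, is zero-point energy and thermal enthalpy.

Over all 22,021 computed steps in which two molecules become one, whatever their class, none larger than 28 non-hydrogen atoms, the corrections centre on a median of +18.1 kcal/mol, with four in five between +16.1 kcal/mol and +19.7 kcal/mol; where no class is known, add 18.1 kcal/mol to the electronic reaction energy and keep a margin of 2.0 kcal/mol. That margin comes from the classes counted, most of them cycloadditions, and does not hold for every class: many steps that join two molecules add only about 15 kcal/mol.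

In this one class 679 steps are counted: median correction +17.8 kcal/mol, four fifths of them between +16.3 kcal/mol and +19.2 kcal/mol; the step told here stands inside that range.

To estimate the reaction energy in free energy of a further step of this class, add 17.8 kcal/mol to its electronic reaction energy and allow 1.5 kcal/mol, as far as that range reaches from the median; it is the correction's spread that the margin measures: how accurate the reaction energy is at this level is another matter.

Here the rule by the count of molecules yields -50.3 kcal/mol and the calculation -50.6 kcal/mol: a gap of 0.3 kcal/mol, inside that rule's margin of 2.0 kcal/mol.

The class's rule on this step: -68.4 kcal/mol plus 17.8 kcal/mol gives -50.6 kcal/mol, which is the computed value to the tenth; here the class's rule comes nearer. Oxidised sulfur needs a larger basis than def2-SVP. This step's electronic reaction energy is better taken from ωB97M-V/def2-TZVP, which on the same geometries gives -57.5 kcal/mol.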